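Which groups sit on the reacting atoms of this molecule, and which bonds change when it gives up its nitrogen?

The drawing of the reaction is the place to read them from: `COC(=O)CC[C@@:5]1([O:2]C)[N:4]=[N:8]1>>COC(=O)CC[C:5][O:2]C.[N:4]#[N:8]`. The step drawn here, read from left to right, is a loss of dinitrogen from a diazirine to a carbene.

The reactant holds a three-membered ring. Its members are C5, N4 and N8. N4 and N8 are joined by a double bond, and each of them is bonded to C5, so neither nitrogen has a neighbour outside the ring. C5 is the one ring atom with substituents, and it has two of them. One is a methoxy group, attached through O2, which links C5 to a methyl group. The other is a saturated chain of two methylene groups in a row, ending at the carbonyl carbon of a methyl ester. The ester group therefore stands two methylene groups away from C5, and it is bonded to no atom of the ring. C5 carries no hydrogen: its four bonds go to N4, N8, O2 and the neighbouring methylene carbon. The molecule is neutral, with no formal charge on any atom.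

Now the change. Two bonds break, C5-N4 and C5-N8, and both of them run from the carbon of the ring to a nitrogen. One reactant molecule gives two product molecules. N4 and N8 stay bonded to each other and make up dinitrogen, where N4-N8 is a triple bond. C5 now bears two bonds, one to O2 and one to the methylene chain, and it is the carbene centre. The ester end of the chain is drawn the same on both sides.

Counted from the reactant at its lowest located minimum; in this class one molecule passes through the saddle point; all at B3LYP-D3(BJ)/def2-SVP, geometries and harmonic frequencies too, as an ideal gas at 298.15 K and 1 atm. Added here are the changes in zero-point energy and thermal enthalpy and the entropy term, which is minus the temperature times the change in entropy. The barrier goes from 26.7 kcal/mol in electronic energy to 24.5 kcal/mol in free energy: by -2.2 kcal/mol. One molecule keeps its translation and nearly all its rotation: the entropy term alone comes to -0.5 kcal/mol. 53 reactions counted for the class: a median correction of -2.1 kcal/mol, four in five between -2.8 kcal/mol and -1.3 kcal/mol; here it lies inside that range. A margin of 0.8 kcal/mol around the electronic barrier less 2.1 kcal/mol took in at least four in five of these reactions: keep it for a further reaction. Here: 26.7 kcal/mol less 2.1 kcal/mol leaves 24.6 kcal/mol, against 24.5 kcal/mol computed: 0.1 kcal/mol apart, inside the margin.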